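Which bonds go and which come in `Brc1ccc(-c2cccc([C:6]3=[CH:8][C:1](=[O:4])[C:3](=[O:10])[O:9]3)c2)cc1>>Brc1ccc(-c2cccc([C:6]([CH:8]=[C:1]=[O:4])=[O:9])c2)cc1.[C-:3]#[O+:10]`?

Two bonds have to break, O9-C3 and C3-C1, and the drawing shows no bond between atoms that were unbonded on the reactant side. The step drawn here, read from left to right, is a loss of carbon monoxide from a furan-2,3-dione to an alpha-oxoketene.

The reactant, `[O:4]=[C:1]1[CH:8]=[C:6](c2cccc(-c3ccc(Br)cc3)c2)[O:9][C:3]1=[O:10]`, is a five-membered ring of four carbons and one oxygen, with an aryl substituent; that aryl group is a phenyl ring bearing a para-bromophenyl group at its meta position. The reactant side holds one molecule, the product side two. In the ring, O9 links C6 to C3, and C1 and C3 are neighbouring carbonyl carbons, with O4 on C1 and O10 on C3. C3 stands between O9 and C1, and its two ties to the ring are the two bonds that break. O10 is then the only partner left to C3. That pair is carbon monoxide, `[C-:3]#[O+:10]`, drawn with a negative charge on C3 and a positive charge on O10, and C3-O10 rises to a triple bond.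

The organic product, `[O:4]=[C:1]=[CH:8][C:6](=[O:9])c1cccc(-c2ccc(Br)cc2)c1`, is an open chain. The aryl group stands on C6 and one hydrogen on C8. O9-C6 rises to a double bond, and O9 is now a ketone oxygen. C8-C6 drops to a single bond. C1-C8 rises to a double bond, and C1 is the central carbon of the ketene end, with double bonds to C8 and O4.

Geometries, harmonic frequencies and energies are all computed at B3LYP-D3(BJ)/def2-SVP in the gas phase; the two reaction energies told here are taken between the separate, relaxed molecules of the two sides, as the product side's energy less the reactant side's; the class is one in which one molecule becomes two; free energies are for ideal gases at 298.15 K, each species at 1 atm. In electronic energy the reaction energy is 22.2 kcal/mol, in free energy 6.2 kcal/mol: this step's correction comes to -16.0 kcal/mol. By itself the entropy term is -13.3 kcal/mol: each of the two products has translation and rotation of its own, where the one reactant had a single share; the rest of the correction, -2.7 kcal/mol, is zero-point energy and thermal enthalpy. Class aside, over 8,144 computed steps in which one molecule becomes two, none larger than 24 non-hydrogen atoms, the median correction is -15.1 kcal/mol, four in five from -17.1 kcal/mol to -13.3 kcal/mol; where no class is known, take 15.1 kcal/mol off the electronic reaction energy and keep a margin of 2.0 kcal/mol. That margin comes from the steps counted, most of which lose a small molecule, and does not hold for every class: many steps that split a molecule take off about 18 kcal/mol. In this class by itself 350 steps are counted: a median correction of -15.7 kcal/mol, with four in five from -16.2 kcal/mol to -14.9 kcal/mol; the step told here stands inside that range. On a further step of the class the estimate of the reaction energy in free energy is its electronic reaction energy less 15.7 kcal/mol, give or take 0.8 kcal/mol, as far as that range reaches from the median; neither margin says how accurate a reaction energy is at this level: each measures the spread of the correction. This step by the coarser rule: 7.1 kcal/mol, against 6.2 kcal/mol from the calculation, a gap of 0.9 kcal/mol, inside that rule's margin of 2.0 kcal/mol. With the class's median instead, 22.2 kcal/mol less 15.7 kcal/mol makes 6.5 kcal/mol, 0.3 kcal/mol away from the computed 6.2 kcal/mol, inside the class's margin of 0.8 kcal/mol; here the class's rule comes nearer. On the same geometries the more reliable ωB97M-V/def2-TZVP gives this step an electronic reaction energy of +14.2 kcal/mol.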